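Look at what is drawn on the board: `Fc1cc2c(cc1N1C(=O)c3c(C1=O)c([N+]([O-])=O)ccc3)N(C(CO2)=O)C[C:3]#[CH:5].[N-:6]=[N+:2]=[N:4]c1ccc(OC)cc1>>COc1ccc(cc1)-[n:4]1[cH:5][c:3](CN2c3c(cc(c(N4C(c5c(cccc5C4=O)[N+]([O-])=O)=O)c3)F)OCC2=O)[n:6][n:2]1`. On the left you have two molecules. The substrate holds a terminal alkyne, C3 and C5, joined through a methylene to the ring nitrogen of a lactam. That fused ring system also carries a fluorine and a nitrophthalimide group. The anisyl azide has N4 bonded to an aromatic ring, with a methoxy group para to it, and N2 and N6 lie beyond N4. What changes on the right? C5-N4 forms and C3-N6 forms. The product holds a five-membered ring of three nitrogens and two carbons. This is a cycloaddition of an azide to a terminal alkyne that gives the 1,4-triazole.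

What would a forecaster make of this? The forecaster was given the structures, the changing bonds, the method and what was asked, but no number. It reasoned that both new bonds would form in one step with no intermediate. It expected the azide to bend at N2 and the alkyne to bend away from linearity. The forecaster thought the barrier would be mainly the cost of that distortion. It judged that the methylene would insulate C3 from the lactam and the nitrophthalimide. It assumed that neither partner would be strongly polarised. The forecaster reasoned that contact between the imide and the anisyl ring could be partly lost at the saddle point, and it raised its figure for that. And the two new bonds? The forecaster expected C5-N4 to run ahead of C3-N6. It argued that C5 would be open and that N4 would carry much of the highest occupied orbital density of the azide. It reasoned that C3-N6 should lag because of the side chain on C3.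

Now to the calculation. The measure is gas-phase electronic energy, from the two partners' complex. A neural network potential named OrbMol v2 gave both energies and geometries. The potential approximates ωB97M-V/def2-TZVPD. Geometries and energies both carry a correction from a small network trained on similar steps at the potential's target DFT level.

What does the whole step come to in energy? This step has a -61.6 kcal/mol reaction energy, from start to end of the path. And the saddle point? The climb to it comes out as a 29.8 kcal/mol barrier. The blind forecast of 24.0 kcal/mol for the barrier lies 5.8 kcal/mol under the calculated value. One conformer and arrangement of the partners was followed, and a lower one is not ruled out.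

How far have the bonds changed at that saddle point? Charges and Wiberg bond orders are those of GFN2-xTB. The two new bonds show C5-N4 with a bond order of 0.27 at the saddle point and C3-N6 with a bond order of 0.27. The bonds inside the two partners show C5-C3 with a bond order of 2.57 and N2-N6 with a bond order of 2.07.

Now the distances. In the product you find C5-N4 measuring 1.35 Å at the path's end and a C3-N6 distance of 1.36 Å in the path's last minimum. Set beside that, the saddle point shows C5-N4 measuring 2.10 Å at the transition state. The forecast of 2.04 Å for C5-N4 is 0.06 Å shorter than the calculated value. What about the other new bond? Here the picture shows a C3-N6 distance of 2.16 Å at the saddle. The forecast of 2.24 Å for C3-N6 is 0.08 Å longer than the calculated value.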